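`[CH2:1]=[NH+:3][CH2-:4].Clc1ccccc1C[C:9]#[CH:7]`

Start with the ring of five atoms in which the bonds change: C1, N3, C4, C9 and C7. Here is the reaction as drawn, and I want you to read it slowly: `[CH2:1]=[NH+:3][CH2-:4].Clc1ccccc1C[C:9]#[CH:7]>>Clc1ccccc1C[C:9]1=[CH:7][CH2:1][NH:3][CH2:4]1`. As drawn, from left to right, this step is a 1,3-dipolar cycloaddition of an azomethine ylide to an alkyne.

What do you have on the left? The ylide is a chain of three heavy atoms, C1, N3 and C4. C1 is a methylene end, joined by a double bond to N3, which carries one hydrogen and the positive charge. N3 is joined by a single bond to C4, a second methylene end with the negative charge. The other molecule is the alkyne. C7 carries the hydrogen, C9 is joined to C7 by the triple bond, and a methylene group links C9 to a benzene ring with a chlorine on the neighbouring ring carbon.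

And on the right? Two bonds form, C1-C7 and C4-C9, so the chain and the alkyne close into one ring. C1-N3 drops to a single bond. C7-C9, a triple bond on the left, stands as a double bond on the right. N3 and C4 carry no formal charge any more.

Two things are open for you to settle on the way: where the transition state lies, and how the two new bonds change relative to each other.

One convention for the numbers to come: unless something else is named, an energy here is an electronic energy at B3LYP-D3(BJ)/def2-SVP in the gas phase and a barrier is counted from the complex of the two partners. Another for the bonds: the bond orders are of Wiberg's kind, in the IAO basis and the charges are IAO charges.

Now walk with me along the path from the reactant end, and keep your eye on C1-C7 and C4-C9. In the calculation, 25% into the stretch of the path in which the bonds change, the electronic energy at B3LYP-D3(BJ)/def2-SVP in the gas phase stands at 7.0 kcal/mol above the complex of the two partners; C1-C7 is 2.58 Å long (bond order 0.16), C4-C9 is 2.58 Å long (0.15).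

Where does the transition state lie? The transition state lies at 31% of the stretch of the path in which the bonds change.

Is that early or late? Early or late is judged here by the bond orders: on average the two forming bonds have come 20% of their way at the transition state (early under 40%, late over 60%), which makes it early; the place on the way, in per cent of the stretch, is a second measure.

How high is the barrier there? The calculation finds a 7.2 kcal/mol barrier above the complex of the two partners, in electronic energy at B3LYP-D3(BJ)/def2-SVP in the gas phase. Right beside it stands a 7.4 kcal/mol barrier above the complex of the two partners, in electronic energy at ωB97M-V/def2-TZVP//B3LYP-D3(BJ)/def2-SVP in the gas phase.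

Do C1-C7 and C4-C9 change together, or one after the other? Along the path C1-C7 and C4-C9 change together.

By what point has each of them made half of its change? C1-C7 has made half of its change by 52% of the stretch of the path in which the bonds change, and C4-C9 has made half of its change by 53% of that stretch. Along the path the bonds change in one stage.

Now stay with C1-C7 and C4-C9 at the close of that stretch. On the computed path, 100% into the stretch of the path in which the bonds change, the electronic energy at B3LYP-D3(BJ)/def2-SVP in the gas phase stands at 64.3 kcal/mol below the complex of the two partners; C1-C7 is 1.64 Å long (bond order 0.96), C4-C9 is 1.60 Å long (0.95). The point at 100% of that stretch is not the path's end: its energy stands 10.4 kcal/mol above the minimum at the product end of the path. The computed step as a whole has a -74.7 kcal/mol reaction energy between the minima at the two ends of the path, in electronic energy at B3LYP-D3(BJ)/def2-SVP in the gas phase.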